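The bonds to be made and broken are read from the drawn reaction, `N#C[C:1]#[N+:7][O-:5].CN(c1ccc(C(F)(F)F)cc1)[C:8]#[N:6]>>CN(c1ccc(C(F)(F)F)cc1)[c:8]1[o:5][n:7][c:1](C#N)[n:6]1`. The step drawn here, read from left to right, is a 1,3-dipolar cycloaddition of a nitrile oxide to a cyano group. Two bonds form, C1-N6 and O5-C8, and the drawing shows none breaking outright. One reactant, `N#C[C:1]#[N+:7][O-:5]`, is a nitrile oxide: C1 is triple-bonded to N7, and N7, with a formal positive charge, is singly bonded to O5, with a formal negative charge. C1 bears a cyano group as its other substituent. The chain of C1, N7 and O5 supplies three atoms to the new ring. The other reactant, `CN([C:8]#[N:6])c1ccc(C(F)(F)F)cc1`, is a cyanamide. Its reacting unit is C8 triple-bonded to N6, and C8 is bonded to an amine nitrogen that carries a methyl group and a phenyl ring with a trifluoromethyl group para to that nitrogen. C1, the carbon end of the dipole, takes N6, and O5, the oxygen end, takes C8. C1-N7 and N6-C8 are triple bonds in the reactants and double bonds in a Kekulé drawing of the product. At the saddle point the reacting atoms form a ring of five atoms. The product, `CN(c1ccc(C(F)(F)F)cc1)[c:8]1[n:6][c:1](C#N)[n:7][o:5]1`, holds a new oxadiazole ring and no formal charges; C1 now bears the cyano group inside that ring, and C8 bears the amine nitrogen. Both barriers count from the separated molecules, at B3LYP-D3(BJ)/def2-SVP, with geometries and harmonic frequencies of that level, as ideal gases at 298.15 K and 1 atm each; in this class two molecules meet at the saddle point. The Gibbs free energy of activation is the electronic barrier plus the changes in zero-point energy and thermal enthalpy, plus the entropy term, which is minus the temperature times the change in entropy. This step shows 11.5 kcal/mol as electronic barrier and 22.2 kcal/mol in free energy, hence a correction of +10.7 kcal/mol. Two molecules become one unit at the saddle point, so free motion turns into vibration: the entropy term alone comes to +11.1 kcal/mol. The corrections of 67 counted steps of the class have a median of +12.6 kcal/mol; four fifths lie from +11.7 kcal/mol to +13.6 kcal/mol; the step told here lies under that range. The electronic barrier of a further step, raised by 12.6 kcal/mol, estimates the barrier in free energy; the margin, 1.0 kcal/mol, was enough for at least four in five counted steps. 11.5 kcal/mol plus 12.6 kcal/mol makes 24.1 kcal/mol; computed: 22.2 kcal/mol; the gap, 1.9 kcal/mol, lies outside the margin.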